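Which bonds change in the step `N[C@@H:6]([CH:1]=O)[CH2:2][CH3:3]>>N[CH:6]=[CH2:2].O=[CH:1][CH3:3]`, how far and which way is its barrier corrected, and what margin does a further step of the same kind call for?

The bonds change in a ring of four reacting atoms at the saddle point: C1, C6, C2 and C3, in that order round it. In this step, as in every member of its class, a carbon-carbon bond forms, two carbon-carbon bonds break and a carbon-carbon single bond becomes a double bond; the members are steps that start from one molecule, all from two public data sets and recomputed here. Membership goes by the changing bonds and by which of them share an atom, not by what else the molecule bears; the largest member has 10 non-hydrogen atoms.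

The reactant `[CH3:3][CH2:2][C@@H:6](N)[CH:1]=O` is an open-chain amino aldehyde with four carbons in its chain. C6 is its one stereocentre and carries the amino group, one hydrogen, the aldehyde carbon C1 and the methylene carbon C2. C1 bears the aldehyde oxygen and one hydrogen. C2 bears two hydrogens and links C6 to the terminal methyl carbon C3. The new bond C3-C1 forms between the methyl carbon and the aldehyde carbon. C6-C1 breaks, which parts the aldehyde carbon from the carbon with the amino group. C2-C3 breaks, which parts the methyl carbon from the methylene carbon. C6-C2 rises to a double bond. One molecule gives two: in the vinylamine `[CH2:2]=[CH:6]N`, C6 now bears the amino group, one hydrogen and a double bond to the methylene end C2; in the acetaldehyde `[CH3:3][CH:1]=O`, the aldehyde carbon C1 now bears the methyl carbon C3.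

B3LYP-D3(BJ)/def2-SVP, gas phase, for energies, geometries and harmonic frequencies alike; in this class one molecule passes through the saddle point, and both barriers count from the minimum at the reactant end of the path. Zero-point energy is what a molecule's vibrations keep at absolute zero; a barrier takes in its change from starting point to saddle point. This step has an electronic barrier of 91.6 kcal/mol; with zero-point energy it stands at 88.9 kcal/mol: a correction of -2.7 kcal/mol. 406 of this class's steps give a median correction of -2.8 kcal/mol; their middle four fifths span -3.8 kcal/mol to -2.0 kcal/mol; the step told here lies inside that range. With 2.8 kcal/mol taken off, the electronic barrier met the barrier with zero-point energy within 1.0 kcal/mol in at least four of five counted steps; the same serves for a further step of the class. Tried on this step: 91.6 kcal/mol with 2.8 kcal/mol taken off comes to 88.8 kcal/mol; the calculation gives 88.9 kcal/mol: 0.1 kcal/mol off, inside the margin.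

How often such an estimate holds was counted on some computed cases of the class; for further cases it may hold less often.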